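`C[C:3]1=[CH:8][C:7](=O)[C@:5]1(C)c1ccco1`

C7-C5 breaks, and it is the one bond of the skeleton that is lost outright. C3-C5 rises to a double bond, C7-C8 rises to a double bond, and C8-C3 drops to a single bond. No bond forms between atoms that are unbonded in the reactant, and no atom enters or leaves: the two structures are isomers, and the step as a whole is `C[C:3]1=[CH:8][C:7](=O)[C@:5]1(C)c1ccco1>>C/[C:3]([CH:8]=[C:7]=O)=[C:5](\C)c1ccco1`.

The reactant, `CC1=CC(=O)[C@]1(C)c1ccco1`, is a four-membered carbocyclic ketone with a carbon-carbon double bond in the ring. With its labels it reads `C[C:3]1=[CH:8][C:7](=O)[C@:5]1(C)c1ccco1`. The ring runs from C3 through C8 and C7 to C5 and back to C3. C7 carries the carbonyl oxygen, C8 carries the one hydrogen of the ring, and C3 carries a methyl group. C5 is the stereogenic centre of the molecule; beside its two ring bonds it bears a methyl group and a furyl group. The furyl group is a five-membered ring of four carbons and an oxygen, attached through the carbon next to that oxygen. None of the bonds inside this ring is among those that change, and the carbon-oxygen double bond at C7 is drawn the same on both sides.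

The product, `C/C(C=C=O)=C(\C)c1ccco1`, labelled `C/[C:3]([CH:8]=[C:7]=O)=[C:5](\C)c1ccco1`, is open-chain. Its carbon chain runs from C5 through C3 and C8 to C7, and C7 stands at the centre of a cumulated unit between C8 and the oxygen. Every group stays on its atom: the methyl group on C3, the hydrogen on C8, and the methyl and furyl groups on C5. C5 is a stereogenic centre in the reactant and an alkene carbon in the product. As drawn, the two methyl groups stand on the same side of the new double bond at C5, and the furyl group shares its side with C8.

This reaction's class has a card, which rests on 45 reactions of our own computing; each is, as drawn, an electrocyclic ring opening of a cyclobutenone to a vinylketene, and has a path that joins its two ends; all of them are computed here along the path that forms the new stereogenic double bond in the (Z) form, start from a cyclobutenone with a group at position 4, and have an aryl or hetaryl group as their varied group. At ωB97M-V/def2-TZVP//B3LYP-D3(BJ)/def2-SVP in the gas phase, all energies are electronic; a barrier counts from the minimum at the reactant end of the path. The card's median barrier is 26.0 kcal/mol, and eight of ten of its barriers lie between 21.7 kcal/mol and 32.7 kcal/mol. The card's test on itself: each member is left out in turn and given the median of the others; the mean absolute error is 3.2 kcal/mol, and 42% of the estimates lie within two kcal/mol. Left out in its turn, this reaction is given 25.9 kcal/mol. Its calculated barrier is 30.4 kcal/mol. That lies inside the span of the card's middle eight tenths. The estimate missed by 4.5 kcal/mol, too low; that is larger than the card's mean error of 3.2 kcal/mol. At the saddle point, C7-C5: between 2.09 Å and 2.17 Å in eight of ten of the card's reactions, 2.13 Å by the card's estimate, 2.17 Å in the calculation. As judged by how far its bonds have changed, the saddle point is late.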